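`O=[C:1]1[CH2:6][CH:4]=[CH:7][C@H:8](C2CCCC2)[O:3]1>>O=[C:1]=[O:3].C1CCC(/[CH:8]=[CH:7]\[CH:4]=[CH2:6])C1`

`C[Si](C)(C)C[C@H:8]1[CH:7]=[CH:4][CH2:6][C:1](=O)[O:3]1>>C[Si](C)(C)C/[CH:8]=[CH:7]\[CH:4]=[CH2:6].O=[C:1]=[O:3]`

One class holds both reactions shown: taken from left to right as drawn, either one is a retro-hetero-Diels-Alder loss of carbon dioxide from a 3,6-dihydro-2-pyranone to a diene.

Both reactions start from the same six-membered ring, made of C1, C6, C4, C7, C8 and O3, and on the right-hand side of each stand two molecules. On the left-hand side, C1 carries the carbonyl oxygen and is joined to O3 and to the methylene carbon C6, while C4 and C7 share the ring's double bond and C8 is the ring carbon attached to O3. On the right-hand side, C1 and O3 with the carbonyl oxygen make up carbon dioxide, and the other molecule is an open chain of four carbons, C6, C4, C7 and C8, a diene whose methylene end is C6. C6-C1 and C8-O3 break, so the ring is open. C6-C4, C7-C8 and O3-C1 each rise to a double bond, and C4-C7 drops to a single bond. The one group that changes is the one on C8: a cyclopentyl ring in the cyclopentyl member, a (trimethylsilyl)methyl group in the (trimethylsilyl)methyl member. On each side it sits directly on C8, an atom whose bonds change. In the (trimethylsilyl)methyl member its methylene carbon is bonded to C8, and the silicon is attached to that methylene carbon.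

Lower means more negative or less positive, and a lower member is named only where the two differ by more than 1.0 kcal/mol; right-hand side less left-hand side, taken between the separate, relaxed molecules of the two sides: that is either member's reaction energy; the four reaction energies are computed at B3LYP-D3(BJ)/def2-SVP for the gas phase; the same structures, optimised at B3LYP-D3(BJ)/def2-SVP, are used for both kinds of energy, and the harmonic frequencies come from that level; the conditions behind a free energy are an ideal gas at 1 atm for each molecule, and 298.15 K; where one molecule becomes two, vibration is traded for the free motion of a further molecule, and the entropy so gained puts the reaction energy in free energy below the electronic one.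

In electronic energy the reaction energy of the cyclopentyl member is 4.9 kcal/mol and that of the (trimethylsilyl)methyl member 2.8 kcal/mol; the (trimethylsilyl)methyl member's reaction energy is the lower of the two, by 2.1 kcal/mol.

The cyclopentyl member has a reaction energy of -11.3 kcal/mol in free energy, the (trimethylsilyl)methyl member one of -12.0 kcal/mol: too close to call, the difference being 0.7 kcal/mol.

The difference, the (trimethylsilyl)methyl member's reaction energy less the cyclopentyl member's, is what a formal exchange would cost or give: the (trimethylsilyl)methyl member's reaction forwards together with the cyclopentyl member's backwards.

As the kind of energy changes, the cyclopentyl member's reaction energy shifts by -16.2 kcal/mol, the (trimethylsilyl)methyl member's by -14.8 kcal/mol; that takes the difference from -2.1 kcal/mol to -0.7 kcal/mol: a change of 1.4 kcal/mol.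

From 247 reactions of this class 300 pairs were formed and counted: one reaction energy shifts by 14.4 kcal/mol and a pair's difference by 0.5 kcal/mol (median sizes); in eight pairs out of ten the difference changes by 1.2 kcal/mol at most; a lower member can be named in electronic energy in 215 pairs: in free energy the same member is lower in 176, the other in 1, and the call is too close in 38; this pair is part of that count.

If a further pair from the class is to be judged, the difference in electronic energy is kept as the estimate in free energy, with 1.2 kcal/mol either way covering eight cases out of ten; of the 215 ranked pairs the ranking survives in 176; for a single reaction energy the median shift is 14.4 kcal/mol, two times the difference's 0.5 kcal/mol or more; whether the harmonic treatment is right in itself, these counts do not say.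

The rule, applied to this pair, misses by 1.4 kcal/mol, outside the 1.2 kcal/mol allowed; the (trimethylsilyl)methyl member lies lower in electronic energy, while in free energy no lower member can be named.

How often such an estimate holds was counted on some computed cases of the class; for further cases it may hold less often.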